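In `C[C:9]([O:4][C@@H:3](c1ccc(F)cc1)[CH:6]=[CH2:8])=[CH2:5]>>C[C:9](=[O:4])[CH2:5][CH2:8]/[CH:6]=[CH:3]\c1ccc(F)cc1` you have one bond to make, C5-C8, and one bond to break, O4-C3. Where do you find these atoms? C5 is the terminal methylene on C9, and C9 also carries a methyl group and O4. C8 is the terminal methylene of the vinyl group on C3, and C3 also carries O4 and the fluorophenyl ring. What else changes in the drawing? C9-O4 rises to a double bond, C5-C9 drops to a single bond, C3-C6 rises to a double bond and C6-C8 drops to a single bond.

As drawn, from left to right, this step is a Claisen-type [3,3]-sigmatropic rearrangement of an allyl vinyl or allyl aryl ether, sulfide or amine.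

Where does the saddle point of this step come from? Its structure and the minima on both sides were optimised at B3LYP-D3(BJ)/def2-SVP in gas phase, and at that saddle point the six reacting atoms form a ring in the chair shape. Every other level here is a single point on those structures. That leaves you three open questions. What does each of the other levels do to the barrier? How high is the barrier at each level? And what does the reaction energy come to?

One convention before any energy: energies are given in electronic energy at B3LYP-D3(BJ)/def2-SVP in the gas phase and a barrier is counted from the reactant at its lowest located minimum, unless something else is named.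

Take the shifts one level at a time: in electronic energy in the gas phase, the change from B3LYP-D3(BJ)/def2-SVP to B3LYP/6-31G(d)//B3LYP-D3(BJ)/def2-SVP raises the barrier, counted from the reactant at its lowest located minimum, by 1.9 kcal/mol. Keep that basis set for the next one: in electronic energy in the gas phase, the change from B3LYP-D3(BJ)/def2-SVP to M06-2X/6-31G(d)//B3LYP-D3(BJ)/def2-SVP raises the barrier, counted from the reactant at its lowest located minimum, by 6.3 kcal/mol. The last level shares its basis set with the geometry's own level: in electronic energy in the gas phase, the change from B3LYP-D3(BJ)/def2-SVP to PBE0-D3(BJ)/def2-SVP//B3LYP-D3(BJ)/def2-SVP raises the barrier, counted from the reactant at its lowest located minimum, by 3.3 kcal/mol.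

So how high is the barrier itself? Taking the levels in turn, keeping the structures of the saddle point and of the minima on both sides as B3LYP-D3(BJ)/def2-SVP gave them, the barrier in electronic energy above the reactant at its lowest located minimum in the gas phase is 25.2 kcal/mol at B3LYP-D3(BJ)/def2-SVP, 27.1 kcal/mol at B3LYP/6-31G(d), 31.5 kcal/mol at M06-2X/6-31G(d) and 28.5 kcal/mol at PBE0-D3(BJ)/def2-SVP.

Now look at the other end of the path. What energy separates the reactant from the product? At the geometry's own level, the calculation has a reaction energy of -22.2 kcal/mol at B3LYP-D3(BJ)/def2-SVP in the gas phase, in electronic energy, between the reactant and the product, each at its lowest located minimum. Next comes a reaction energy of -23.7 kcal/mol at B3LYP/6-31G(d)//B3LYP-D3(BJ)/def2-SVP in the gas phase, in electronic energy, between the reactant and the product, each at its lowest located minimum. Keeping the same order, you then meet a reaction energy of -20.5 kcal/mol at M06-2X/6-31G(d)//B3LYP-D3(BJ)/def2-SVP in the gas phase, in electronic energy, between the reactant and the product, each at its lowest located minimum. The list closes with a reaction energy of -23.5 kcal/mol at PBE0-D3(BJ)/def2-SVP//B3LYP-D3(BJ)/def2-SVP in the gas phase, in electronic energy, between the reactant and the product, each at its lowest located minimum.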